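In `C[CH:1]=[N+:6]=[N-:9]`, diazoethane, the carbon end C1 carries a methyl group and one hydrogen and is double-bonded to N6; N6 bears a formal positive charge, and the terminal N9 bears a formal negative one. In `C[C:3](C(=O)C(F)(F)F)=[CH2:8]`, the alkene carbon C3 carries a methyl group and a carbonyl group whose carbon holds a trifluoromethyl group, while its partner C8 is an unsubstituted methylene end. The two molecules join at both ends of the dipole: C1 forms a new bond to the substituted alkene carbon C3, and N9 forms a new bond to the methylene carbon C8. In the same step, C1-N6 drops to a single bond and C3-C8 drops to a single bond. The transition state has the carbonyl group on C3 s-trans, with its oxygen on the side of its bond to C3 away from the double bond C3-C8. The product `C[C@H:1]1[N:6]=[N:9][CH2:8][C@:3]1(C)C(=O)C(F)(F)F` is free of formal charges and contains a new ring of five atoms. C1 now bears a bond to C3, and C3, which has no hydrogen, is a ring carbon with four carbon neighbours.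

30 reactions that we have computed ourselves make up a card (a summary in numbers, counted over reactions of one class) of this reaction's class: each is, as drawn, a 1,3-dipolar cycloaddition of a diazo compound to an alkene; they all pair a diazo compound with 1,1-dicyanoethene, N-allylmaleimide, or a monosubstituted or 1,1-disubstituted alkene; where a reaction has more than one path, the card counts the one that bonds the substituted carbon of the alkene to the carbon end of the dipole. At ωB97M-V/def2-TZVP//B3LYP-D3(BJ)/def2-SVP in the gas phase, all energies are electronic; a barrier counts from the separated molecules. Eight of ten barriers of the card lie between 9.1 kcal/mol and 20.5 kcal/mol; the median is 14.1 kcal/mol. Tried on its own members, each left out in turn, the median of the others misses the calculated barrier by 3.9 kcal/mol on the mean; 30% of these estimates lie within two kcal/mol. Estimated from the other members alone, this reaction's barrier is 14.2 kcal/mol. For this reaction the calculation gives a barrier of 9.2 kcal/mol. Against the card's middle eight tenths this barrier lies at the span's lower edge, within 0.1 kcal/mol of that end. By 5.0 kcal/mol the estimate is too high: a miss larger than the card's mean error, 3.9 kcal/mol. At the saddle point, the card has C1-C3 between 2.26 Å and 2.42 Å in eight of ten reactions and estimates 2.32 Å; calculated: 2.36 Å; the card has N9-C8 between 1.92 Å and 2.17 Å in eight of ten reactions and estimates 2.10 Å; calculated: 2.04 Å.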